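The forecaster could see the structures and the bonds that change, but it could see no number of the calculation. A sceptic should therefore begin with what is drawn: `c1(C2=NO[C@@](C2)([C:9](=O)[O-:3])C)cocc1.c1(F)ccc(cc1)[CH2:4][Br:2]>>Fc1ccc(cc1)[CH2:4][O:3][C:9]([C@]1(C)CC(=NO1)c1cocc1)=O.[Br-:2]`. As drawn, the step is an SN2 attack on an alkyl halide by a carboxylate. O3 is a carboxylate oxygen on C9, and C4 is a methylene carbon between the fluorinated benzene ring and Br2. O3-C4 forms and C4-Br2 breaks.

Three things have to be known: the height of the barrier and the length of each changing bond at the transition state. Nothing in the drawing gives them, so what could a forecaster argue from? The forecaster reasoned that the carboxylate should be a moderate nucleophile because its charge is spread over two oxygens. It expected a good leaving group and a strong ester bond to make the step clearly exothermic. The forecaster thought that the aromatic ring should help by conjugating with C4. It assumed that some binding between the partners must be given up at the saddle point. The forecaster guessed a figure for the barrier from these considerations.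

The geometry called for a second guess. The forecaster pictured an early transition state with C4-Br2 stretched but unbroken. It expected O3-C4 to be long there compared with the finished ester bond. The forecaster guessed a length for each of the two bonds.

What does the calculation say to all this? The neural network potential OrbMol v2 gave both geometries and energies. The measure is gas-phase electronic energy, from the complex of both partners, unless said otherwise. How high is the barrier? The computed step has a barrier of 13.3 kcal/mol. The blind guess of 12.0 kcal/mol for the barrier turned out 1.3 kcal/mol too low. The path began from one initial conformer.

The bonds come next. GFN2-xTB provided the Wiberg bond orders and the charges. What do the three bonds on record look like at the saddle point? The optimised structure has an O3-C4 bond order of 0.28 at the saddle, a C4-Br2 bond order of 0.50 and a C9-O3 bond order of 1.43.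

Bond orders are only part of the question, and the guesses were lengths. What, then, are the distances in the new bond? The computation returns an O3-C4 length of 1.45 Å at the path's product end, against an O3-C4 distance of 2.07 Å at the saddle point. The guess of 2.05 Å for O3-C4 was 0.02 Å too short.

That leaves the bond to bromine, and the same question applies. Its two distances are a C4-Br2 distance of 1.99 Å in the path's first minimum and a C4-Br2 distance of 2.46 Å at the saddle point. The guess of 2.33 Å for C4-Br2 came out 0.13 Å too short. The potential stands in for ωB97M-V with def2-TZVPD.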